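`C[C:1]#[N+:2][S-:8].COC(=O)O[CH:9]=[C:4](C)C`

Which bonds between C1, C4, S8 and C9 have to be made, and which broken? The reaction is `C[C:1]#[N+:2][S-:8].COC(=O)O[CH:9]=[C:4](C)C>>COC(=O)O[C@@H:9]1[S:8][N:2]=[C:1](C)[C:4]1(C)C`.

The step drawn here, read from left to right, is a 1,3-dipolar cycloaddition of a nitrile sulfide to an alkene.

Two bonds form, C1-C4 and S8-C9, and no pair of atoms bonded on the left is parted on the right. C4-C9 drops to a single bond. C1-N2, triple on the left, is double on the right.

What are the two molecules? `C[C:1]#[N+:2][S-:8]` is a chain of C1, N2 and S8, with a methyl group on C1, a positive formal charge on N2 and a negative one on S8. `COC(=O)O[CH:9]=[C:4](C)C` has its double bond between C9 and C4: C9 bears one hydrogen and the oxygen of a methyl carbonate group, and C4 bears two methyl groups.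

What does the product look like? `COC(=O)O[C@@H:9]1[S:8][N:2]=[C:1](C)[C:4]1(C)C` is a five-membered ring of C9, S8, N2, C1 and C4 with no formal charges, and C9 is a stereocentre with one configuration drawn.

As its zero a barrier has the separated molecules; one level serves throughout, B3LYP-D3(BJ)/def2-SVP, and the energies are electronic; nothing was optimised in a solvent model: the gas-phase geometries are kept, and the energy in such a model is computed on them as they are.

This step's barrier stands at 8.2 kcal/mol in the gas phase and at 10.0 kcal/mol in a conductor-like polarizable continuum model of toluene, and the shift is +1.8 kcal/mol.

With 570 steps of this class counted, the same change of medium shifts the barrier by +1.4 kcal/mol in the median, and by +0.9 kcal/mol to +2.3 kcal/mol in eight of ten; this step is one of the counted; it lies within that span.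

If a further step of this class is in question, the class's rule gives that step's barrier in the conductor-like model of toluene as the one in the gas phase plus 1.4 kcal/mol; the margin on that is 0.9 kcal/mol, the span's greatest distance from the median; such a margin leaves the continuum model's own error aside; with 0.9 kcal/mol of margin on 1.4 kcal/mol, eight cases of ten share the sign of the shift, while its size runs from +0.9 kcal/mol to +2.3 kcal/mol.

With this step's own numbers the rule reads 8.2 kcal/mol plus 1.4 kcal/mol, or 9.6 kcal/mol; the calculation in the conductor-like model of toluene gives 10.0 kcal/mol, and that leaves 0.4 kcal/mol, inside the margin; without the 1.4 kcal/mol of the rule the gap is 1.8 kcal/mol.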